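At the reactant end of the path, before any bond has started to change, there is one molecule, `C[C:6]1=[C:3](Br)[C:5](=O)[C:8](=[O:1])[N:7]1C`, with a five-membered ring of four carbons and one nitrogen. Going round the ring, the atoms are N7, C6, C3, C5 and C8, and C8 closes back onto N7. The reaction as drawn is `C[C:6]1=[C:3](Br)[C:5](=O)[C:8](=[O:1])[N:7]1C>>C/[C:6]([C:3](Br)=[C:5]=O)=[N:7]\C.[C-:8]#[O+:1]`. As drawn, from left to right, this step is a loss of carbon monoxide from a pyrrole-2,3-dione to an imidoylketene.

The substituents can be read off atom by atom. N7 carries a methyl group and is bonded to two ring carbons, C6 and C8. C8 is a carbonyl carbon whose oxygen is O1, so N7-C8 joins the ring nitrogen to a carbonyl group. C5 is also a carbonyl carbon and is bonded directly to C8, so the ring holds two carbonyl groups on neighbouring atoms. C3 bears the bromine, with a single bond to C5 and a double bond to C6. C6 bears a methyl group and is bonded to N7, so the ring double bond ends at a carbon attached to the ring nitrogen.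

Two bonds break, N7-C8 and C8-C5. These are the two ring bonds at C8, so C8 leaves the ring with O1 as its only partner, and `[C-]#[O+]` is what departs. Every bond in the two products joins atoms already bonded in the reactant. The four remaining ring atoms make an open chain running N7, C6, C3, C5, which is `C/N=C(\C)C(Br)=C=O`.

Four further bonds stay between the same atoms and change in multiplicity. N7-C6 rises to a double bond, giving a carbon-nitrogen double bond with the methyl group still on N7 and the other methyl group still on C6. C3-C6 drops to a single bond. C5-C3 rises to a double bond, and C5 keeps its oxygen, so C5 is the middle carbon of the ketene unit, with a double bond on either side. C8-O1 is a double bond in the reactant and a triple bond as drawn in carbon monoxide, where the drawing places a formal negative charge on C8 and a formal positive charge on O1. The bromine stays on C3 from one end of the step to the other.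

Counted from the minimum at the reactant end of the path, the energies are electronic, at B3LYP-D3(BJ)/def2-SVP in the gas phase; how far a bond has come is measured by the share made of its change in Wiberg bond order from end to end of the path. 50.7 kcal/mol is the barrier, +42.6 kcal/mol the reaction energy. The saddle point has N7-C8 at 2.14 Å (bond order 0.28) and C8-C5 at 2.38 Å (bond order 0.18). On the mean the two breaking bonds have come 78% of their way at the saddle point; the 49 steps of its class computed alike show a median of 75%, eight of ten between 71% and 78%: this step lies at the upper edge of that span. Halved at the median of their reaction energies, +39.7 kcal/mol, these steps show a median of 73% at the saddle points of the less uphill half and of 75% in the other half: in this class the bonds have come less far at the saddle points of the less uphill steps; this step is of the more uphill half. Three classes, computed alike and ordered by their median reaction energies, each with that median and, behind it, the median of how far the bonds have come at its saddle points: 223 steps of the kind a 1,3-dipolar cycloaddition of a nitrone to an alkyne: -43.3 kcal/mol, 31%; 174 steps of the kind a 6 pi electrocyclic ring closure: -22.7 kcal/mol, 40%; this step's own class, 49 steps: +39.7 kcal/mol, 75%. For steps of this kind the more reliable ωB97M-V/def2-TZVP puts the reaction energy about 9 kcal/mol lower than B3LYP-D3(BJ)/def2-SVP does, which would make it about +34 kcal/mol for this step. At ωB97M-V/def2-TZVP the median reaction energy for this step's class would be about +31 kcal/mol in place of +39.7 kcal/mol.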